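Let us begin with what the forecaster could see: the structures, the bonds that change, the level, the medium and the question. It could see no number of the calculation. We put the step on the board: `CC1(C)Oc2c(cc(cc2CC=C(C)C)[C@@H]2CC(c3c(O2)cc(cc3)O)=O)[CH2:2][C@@H:3]1[O:9][C:6](=[O:7])C>>[OH:7][C:6](C)=[O:9].C1(=O)c2c(cc(cc2)O)O[C@H](c2cc3[CH:2]=[CH:3]C(Oc3c(CC=C(C)C)c2)(C)C)C1`. This is a loss of acetic acid from an acetate.

We read the drawing together. C3 carries the acetate group through O9, C6 is its carbonyl carbon, and O7 is the carbonyl oxygen. C2 carries H2, sits next to C3 and is joined to the aromatic ring. In the products, the former H2 sits on O7 of acetic acid, and C3 and C2 share a double bond. So O7-H2 forms, while O9-C3 and C2-H2 break. C6-O7 turns into a single bond, and C6-O9 and C3-C2 each rise to a double bond.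

Now we follow the forecaster's thinking. The forecaster reasoned that cleavage of O9-C3 should be the more advanced change, with the proton in mid-transfer. The forecaster reasoned that a secondary C3 should give an easier barrier than a primary acetate. It reasoned that the ring oxygen on the neighbouring quaternary carbon should disfavour positive charge on C3. The forecaster thought that a benzylic H2 should be the more acidic, and that conjugation of the new double bond with the aromatic ring should lower the barrier. The forecaster assumed that entropy should change little, so that the free energy barrier should sit close to the enthalpic one. The forecaster expected a strong stretch in O9-C3, and it expected a moderate stretch in C2-H2, with the proton a little nearer carbon.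

We turn to the calculation, and we note on the board that the measure is gas-phase free energy (298 K, 1 atm, low modes after Grimme), from the minimum on the reactant side. Energies and coordinates come from a neural network potential named OrbMol v2. The potential was fitted to ωB97M-V with def2-TZVPD. A small network taught on related steps at the potential's target DFT level corrected each electronic energy.

The height of the step is our opening question, and the computation yields a 37.4 kcal/mol barrier. The blind guess of 44.0 kcal/mol for the barrier lies 6.6 kcal/mol over the calculated value. For the balance of the step, we write down a -0.7 kcal/mol reaction energy from the first minimum to the last, with the products together as one complex. The barrier belongs to one initial conformer.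

Next we look at the bonds themselves, and here we note that bond orders are of Wiberg's kind, computed with GFN2-xTB. The acetate group shows a bond order of 1.42 for C6-O7 at the saddle beside a bond order of 1.47 for C6-O9. Between the two ring carbons we find a bond order of 1.32 for C3-C2. On the new bond to hydrogen we read a bond order of 0.39 for O7-H2.

Let us put lengths on that same bond: the optimised structures give O7-H2 of length 1.26 Å at the transition state and O7-H2 at 0.98 Å at the product end of the path.

We move to the carbon-oxygen bond that breaks, where the two pictures show an O9-C3 separation of 1.45 Å at the path's reactant end and O9-C3 at 1.93 Å at the saddle point. The guess of 2.12 Å for O9-C3 is 0.19 Å longer than the calculated value.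

The remaining bond on the board joins carbon to hydrogen, and the two pictures show C2-H2 of length 1.09 Å at the start of the path and C2-H2 at 1.34 Å at the saddle. The forecast of 1.30 Å for C2-H2 is 0.04 Å shorter than the calculated value. The guess that the proton would sit a little nearer carbon does not hold, since at the saddle it lies nearer oxygen. The correction enters the electronic energy only, and the thermal terms are the potential's own.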